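Look at the board with me: `O=[N+]([O-])c1ccc([N:5]=[N+:3]=[N-:6])cc1.N#C/[CH:8]=[CH:1]/C#N>>N#C[C@H:8]1[N:5](c2ccc([N+](=O)[O-])cc2)[N:3]=[N:6][C@@H:1]1C#N`. Seeing these structures, the forecaster thought that the nitrophenyl group would make the azide a poorer nucleophile. As drawn, from left to right, this step is a 1,3-dipolar cycloaddition of an azide to an alkene. Partner A is `[N-:6]=[N+:3]=[N:5]c1ccc([N+](=O)[O-])cc1`, which bears N3, N5 and N6, and partner B is `N#C/[CH:8]=[CH:1]/C#N`, which bears C1 and C8.

What can you read off the drawing before any theory comes in? N5 carries the nitrophenyl ring, N6 is the free end of the azide, and N3 stands between them. C1 and C8 each bear a cyano group, and a double bond joins them. You can see that two bonds must form, N5-C8 and N6-C1. C8-C1 drops to a single bond and N5-N3 drops to a single bond. The product is a ring of five atoms. Count around it with me: N5, N3, N6, C1 and C8.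

Now, what would a forecaster make of the barrier, with only these structures to go on? The forecaster reasoned that the two cyano groups would strongly lower the lowest empty orbital of the alkene, and that the azide would donate into it. The forecaster concluded that the nitro group would weaken the azide as a donor and push the barrier up.

And the two new bonds? The alkene carbons should be equivalent before bonding, while the two azide ends should differ. The forecaster mistook N6 for the more nucleophilic end, which in an azide is the substituted nitrogen, N5. On that mistaken premise, N6-C1 should be the shorter forming bond at the transition state, with N5-C8 the longer one.

Where on the path would you place that transition state? The forecaster judged from the reaction energy and the barrier it expected that the transition state would be central. Keep those expectations in mind as we turn to the calculation.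

Start with the geometry of the transition state, a saddle point with a single imaginary frequency of 393i cm-1. There the calculation has N6-C1 at 2.08 Å at the transition state. On this distance, the forecast of 2.15 Å for N6-C1 is 0.07 Å longer than the calculated value and counts as a hit. Beside it the structure has N5-C8 at 2.03 Å; the forecast of 2.35 Å for N5-C8 is 0.32 Å longer than the calculated value. N6-C1 at the transition state, 2.08 Å, is longer than N5-C8, 2.03 Å. For scale, the optimised product has N5-C8 at 1.47 Å at the product end of the path and N6-C1 at 1.50 Å.

How far have these bonds come? By bond order is meant the Wiberg bond order in the IAO basis, by charge the IAO charge, at B3LYP-D3(BJ)/def2-SVP. The transition state shows N5-C8 with a bond order of 0.39 at the transition state and N6-C1 with a bond order of 0.41. On average the two forming bonds stand at 42% of their change in bond order. As for the position of the transition state on the path, the blind forecast that the transition state would be central holds: this is a central transition state. Along the path the bonds change in one stage, and the calculation assigns a synchronicity of 0.99 at the transition state. The bonds inside the two partners show N5-N3 with a bond order of 1.38 at the transition state, C8-C1 with a bond order of 1.36 and N6-N3 with a bond order of 2.09.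

Now you need energies, and here energies are given in free energy (low modes after Grimme, 1 M) at ωB97M-V/def2-TZVP//B3LYP-D3(BJ)/def2-SVP in the gas phase and a barrier is counted from the separated molecules, unless something else is named. What does it cost to pull each partner into its transition-state shape? The electronic distortion energy of partner A at B3LYP-D3(BJ)/def2-SVP in the gas phase, 23.8 kcal/mol, is larger than that of partner B, 10.5 kcal/mol. Against that stands an electronic interaction energy of -18.9 kcal/mol between the two distorted partners at the transition state at B3LYP-D3(BJ)/def2-SVP in the gas phase. Across the whole step the calculation has a -4.8 kcal/mol reaction energy in free energy (low modes after Grimme, 1 M) between the separate, relaxed molecules of the two sides at ωB97M-V/def2-TZVP//B3LYP-D3(BJ)/def2-SVP in the gas phase.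

And how high is the climb? In electronic energy the step has a barrier that comes to 15.5 kcal/mol in electronic energy above the separated molecules at B3LYP-D3(BJ)/def2-SVP in the gas phase. In free energy the step has a barrier that comes to 32.4 kcal/mol in free energy (low modes after Grimme, 1 M) above the separated molecules at ωB97M-V/def2-TZVP//B3LYP-D3(BJ)/def2-SVP in the gas phase. The blind forecast of 26.5 kcal/mol for the barrier in free energy (low modes after Grimme, 1 M) above the separated molecules at ωB97M-V/def2-TZVP//B3LYP-D3(BJ)/def2-SVP in the gas phase lies 5.9 kcal/mol under the calculated value.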